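`C1CC1[N+:3](=[CH2:8])[O-:2].CCC[C:4]#[N:7]>>CCC[C:4]1=[N:7][CH2:8][N:3](C2CC2)[O:2]1`

`C1CC1[N+:3](=[CH2:8])[O-:2].c1coc([C:4]#[N:7])n1>>c1coc([C:4]2=[N:7][CH2:8][N:3](C3CC3)[O:2]2)n1`

The two reactions shown share their class: either one, taken from left to right as drawn, is a 1,3-dipolar cycloaddition of a nitrone to a cyano group.

One group is swapped: a propyl chain in the propyl member, and in the oxazol-2-yl member an oxazol-2-yl ring, joined through the ring carbon that stands between the ring oxygen and the ring nitrogen. On the left-hand side of each reaction are two separate molecules: the same nitrone, whose N3 carries a cyclopropyl group, O2 and the methylene carbon C8, and the cyano compound, with C4 triple-bonded to N7. On the right-hand side is one molecule, built around a five-membered ring of O2, N3, C8, N7 and C4. Two bonds form: C8-N7 and O2-C4. The C8-N3 double bond drops to a single bond, and the N7-C4 triple bond ends as a double bond. The positive charge on N3 and the negative charge on O2 are gone on the right-hand side. On both sides the swapped group sits directly on C4, one of the atoms whose bonds change.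

Which member has the lower, that is the more negative, reaction energy is said only for differences above 1.0 kcal/mol; the four numbers rest on the structures optimised at B3LYP-D3(BJ)/def2-SVP, on which the harmonic frequencies are computed at the same level; the reaction energies compared come from the single level B3LYP-D3(BJ)/def2-SVP, for the gas phase; both reaction energies are defined alike: the difference between the separate, relaxed molecules of the two sides, with the left-hand side subtracted; a molecule's zero-point-corrected energy takes in, beside the electronic energy, the energy that its harmonic vibrations keep at absolute zero.

Taken in electronic energy, the reaction energy is -26.3 kcal/mol in the propyl member's case and -28.8 kcal/mol in the oxazol-2-yl member's; the oxazol-2-yl member's reaction energy is the lower of the two, by 2.5 kcal/mol.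

The propyl member has a reaction energy of -22.6 kcal/mol in the zero-point-corrected energy, the oxazol-2-yl member one of -25.4 kcal/mol: a difference of 2.8 kcal/mol, and the oxazol-2-yl member lies lower.

The difference, the oxazol-2-yl member's reaction energy less the propyl member's, is what a formal exchange would cost or give: the oxazol-2-yl member's reaction forwards together with the propyl member's backwards.

The propyl member's reaction energy shifts by +3.7 kcal/mol between electronic energy and the zero-point-corrected energy; the oxazol-2-yl member's shifts by +3.4 kcal/mol; the difference reads -2.5 kcal/mol in electronic energy and -2.8 kcal/mol in the zero-point-corrected energy and so changes by 0.3 kcal/mol.

For 48 pairs from 43 reactions of the class, this change of the kind of energy shifts a reaction energy by 3.6 kcal/mol and the difference within a pair by 0.2 kcal/mol, median sizes; in eight pairs out of ten the difference changes by at most 0.3 kcal/mol; of 27 pairs with a lower member in electronic energy, that member is still the lower in the zero-point-corrected energy in 26, the other one in none, and the call is too close in 1; that count includes this pair.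

If the pair is a new one of this class, estimate the difference in the zero-point-corrected energy by the one in electronic energy; eight times out of ten the two lie within 0.3 kcal/mol; the lower member stays the lower in 26 of 27 pairs that can be ranked; for a single reaction energy the median shift is 3.6 kcal/mol, two times the difference's 0.2 kcal/mol or more; whether the harmonic treatment is right in itself, these counts do not say.

This pair: a change of 0.3 kcal/mol in the difference, within the 0.3 kcal/mol that covers eight pairs in ten; in electronic energy as in the zero-point-corrected energy, the lower reaction energy belongs to the oxazol-2-yl member.

How often such an estimate holds was counted on some computed cases of the class; for further cases it may hold less often.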